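`COC/[CH:2]=[S+:1]/[O-:5].C[C:7]#[C:9]Br`

On C2 sit a hydrogen and a methoxymethyl group, joined through its methylene end. C2 is double-bonded to S1, and S1 carries O5. The drawing puts a formal plus on S1 and a formal minus on O5, and it places the methoxymethyl group trans to O5 across the double bond from C2 to S1. That is all of `COC/[CH:2]=[S+:1]/[O-:5]`, neutral overall: a carbon-sulfur double bond with an oxygen on the sulfur.

The partner is `C[C:7]#[C:9]Br`, a bromoalkyne. C7 and C9 are joined by the triple bond, C7 carries a methyl group and C9 carries a bromine. Neither alkyne carbon has a hydrogen on it.

The whole change, with labels on the reacting atoms: `COC/[CH:2]=[S+:1]/[O-:5].C[C:7]#[C:9]Br>>COC[C@@H:2]1[S:1][O:5][C:9](Br)=[C:7]1C`.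

C2-C7 forms, joining the carbon that holds the methoxymethyl group to the alkyne carbon that holds the methyl group. O5-C9 forms, putting the oxygen on the carbon that holds the bromine. C2-S1 drops to a single bond, and C7-C9 drops to a double bond. The reacting atoms make a ring of five atoms at the transition state.

The product is `COC[C@@H:2]1[S:1][O:5][C:9](Br)=[C:7]1C`, a five-membered ring of one sulfur, one oxygen and three carbons. Going round from C2, the ring runs through S1, O5, C9 and C7, then back to C2. C2 is now a saturated ring carbon, still holding its hydrogen and its methoxymethyl group, and it is drawn with one configuration. C9 keeps the bromine and C7 keeps the methyl group, so each substituent of the alkyne ends up on a carbon of the ring's alkene. S1 and O5 stand next to each other in the ring and carry no formal charges.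

For this reaction's class there is a card, counted over 39 reactions that we computed ourselves; as drawn, each is a 1,3-dipolar cycloaddition of a sulfine (a thiocarbonyl oxide) to an alkyne, and each has a path that joins its two ends; all of them pair a thiocarbonyl S-oxide with an internal alkyne, and vary in the group trans to the oxygen on the thiocarbonyl S-oxide's hydrogen-bearing carbon and in the group on the triple bond across from the methyl group; the same holds of this reaction, which is not one of them. At ωB97M-V/def2-TZVP//B3LYP-D3(BJ)/def2-SVP in the gas phase, all energies are electronic; a barrier counts from the separated molecules. The card's barriers have a median of 21.2 kcal/mol, which is the card's estimate for this reaction; eight of ten lie between 17.9 kcal/mol and 24.1 kcal/mol. The card's test on itself: each member is left out in turn and given the median of the others; the mean absolute error is 2.0 kcal/mol, and 49% of the estimates lie within two kcal/mol. Computed for this reaction itself, the barrier is 25.7 kcal/mol. Against the card's middle eight tenths this barrier lies over the span's upper end. At 4.5 kcal/mol too low, the estimate's miss is larger than the card's mean error of 2.0 kcal/mol. At the saddle point, C2-C7: between 2.16 Å and 2.31 Å in eight of ten of the card's reactions, 2.28 Å in their median, which is the estimate, 2.28 Å in the calculation, 0.00 Å apart; O5-C9: between 2.09 Å and 2.28 Å in eight of ten of the card's reactions, 2.20 Å in their median, which is the estimate, 2.21 Å in the calculation, 0.01 Å apart. Which of the two forming bonds is the longer, the estimate has right: C2-C7. By how far its bonds have changed, this is an early transition state.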